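Bonds to make and break, read off `C[CH2:4][N:7](O)[CH:2]=[O:5]>>C/[CH:4]=[N:7]\O.[CH2:2]=[O:5]`: C2-H4 has to form, while C4-H4 and N7-C2 have to break. What is called its class here: steps of two public data sets, computed anew, whose bonds form, break and change in order between the same elements and in the same pattern as this one's.

The reactant is one neutral molecule, a formamide whose nitrogen N7 carries an ethyl group and a hydroxyl group. N7 has three single bonds: to C4, the methylene carbon of the ethyl group; to C2, the formyl carbon; and to the hydroxyl oxygen, which has no label. C4 bears the methyl group, H4 and one further hydrogen. C2 bears one hydrogen of its own and O5, and C2-O5 is drawn as a double bond on both sides of the arrow. No atom carries a formal charge on either side.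

The step is a fragmentation: one molecule in, two out. H4 leaves C4 and ends on C2, and N7 parts from C2 in the same step. At the saddle point four of the five named atoms form a ring, and a bond that changes only in its computed order, C2-O5, lies outside that ring. The four are C2, H4, C4 and N7; O5 is the labelled atom outside it.

The products are the oxime of acetaldehyde and formaldehyde. In the oxime, C4-N7 rises to a double bond, C4 now bears the methyl group and one hydrogen, and the drawing has the methyl and hydroxyl groups on the same side of that double bond. In formaldehyde, the new C2-H4 bond gives C2 two hydrogens beside O5.

Counted from the minimum at the reactant end of the path: electronic energies, gas phase, geometries from B3LYP-D3(BJ)/def2-SVP throughout. This step's barrier reads 79.7 kcal/mol at M06-2X/def2-TZVP and 79.4 kcal/mol at ωB97M-V/def2-TZVP, a move by -0.3 kcal/mol. Among the 86 steps of its class computed alike the median move is -1.1 kcal/mol; between -2.0 kcal/mol and -0.3 kcal/mol lie eight of ten: this step lies at the upper edge of that span. A next step of this class computed alike: its barrier at M06-2X/def2-TZVP plus the class's median, give or take 0.9 kcal/mol, is what to expect at ωB97M-V/def2-TZVP: it held in eight of ten or more of these steps. For this step too the sum came within the allowance: 78.6 kcal/mol, 0.8 kcal/mol from its barrier at ωB97M-V/def2-TZVP; without the median added the miss is 0.3 kcal/mol; this step is itself among the 86 steps counted.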